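A: On the left of `CC(C)(C)[N:5]([C:9](C)=[O:2])[SiH3:4]>>CC(C)(C)/[N:5]=[C:9](\C)[O:2][SiH3:4]`, N5 carries a tert-butyl group, the silyl group at Si4 and C9, and C9 carries a methyl group and a double bond to O2.

B: And on the right of the arrow?

A: N5 keeps the tert-butyl group and now has a double bond to C9. C9 keeps its methyl group. O2 has a single bond to C9 and a bond to Si4, and Si4 still carries its three hydrogens.

B: So the chain N5, C9, O2 stands on both sides, and Si4 sits at one end of it on the left and at the other end on the right.

A: Yes. Si4-O2 forms and Si4-N5 breaks. In the drawing, N5-C9 rises to a double bond and C9-O2 drops to a single bond.

B: What do we call the step?

A: The step drawn here, read from left to right, is a 1,3-shift of a silyl group from nitrogen to oxygen.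

B: Three things are open, then: the place of the transition state, its height, and the state of the bonds at Si4. Where does the transition state lie?

A: The transition state comes at 38% of the stretch of the path in which the bonds change.

B: Give me the conventions before we read energies and bonds there.

A: What follows is electronic energy at B3LYP-D3(BJ)/def2-SVP in the gas phase wherever nothing else is named, with each barrier counted from the minimum at the reactant end of the path. The bond orders are of Wiberg's kind, in the IAO basis.

B: Then look at Si4, with its bonds Si4-O2 and Si4-N5. What does the path show at that point?

A: At 38% of the stretch of the path in which the bonds change the electronic energy at B3LYP-D3(BJ)/def2-SVP in the gas phase is 7.6 kcal/mol above the minimum at the reactant end of the path, with Si4-O2 at 1.93 Å (bond order 0.44), Si4-N5 at 2.02 Å (0.50).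

B: How far has the bond change gone there, counted in bond order?

A: The two forming and breaking bonds have made 47% of their change in bond order at the transition state, on average: by that measure (under 40% early, over 60% late) it is central; where it lies on the way, in per cent of the stretch, is another measure.

B: How high is the barrier itself?

A: The climb comes out as a barrier of 7.6 kcal/mol in electronic energy above the minimum at the reactant end of the path at B3LYP-D3(BJ)/def2-SVP in the gas phase. Beside it stands a barrier of 5.9 kcal/mol in electronic energy above the minimum at the reactant end of the path at ωB97M-V/def2-TZVP//B3LYP-D3(BJ)/def2-SVP in the gas phase. Along the path the bonds change in one stage.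

B: Take Si4-N5 and Si4-O2 again, on the far side of the transition state, with the silyl group on its way to O2.

A: At 76% of the stretch of the path in which the bonds change the electronic energy at B3LYP-D3(BJ)/def2-SVP in the gas phase is 2.5 kcal/mol above the minimum at the reactant end of the path, with Si4-O2 at 1.77 Å (bond order 0.66), Si4-N5 at 2.31 Å (0.23). At 76% of that stretch the path is not yet at its end: the energy there lies 2.6 kcal/mol above the minimum at the product end of the path. The step carries a -0.1 kcal/mol reaction energy in electronic energy between the minima at the two ends of the path at B3LYP-D3(BJ)/def2-SVP in the gas phase.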